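Question: for the reaction `C[S-:2].N#C[CH2:7][Br:5]>>C[S:2][CH2:7]C#N.[Br-:5]`, how high is the barrier, how long are the two changing bonds at the saddle point, and where on the way from reactants to products does that saddle point lie?

On seeing the structures, the forecaster thought of a substitution at a saturated carbon with the sulfur expected to approach from the side opposite the bromine. The forecaster reasoned that the cyano group next to the reacting carbon should take up charge gathering there at the saddle point. It reasoned that a polarizable sulfur anion and a good leaving group should keep the climb from being a hard one. The forecaster assumed that the continuum would screen the attraction between the ion and its partner, so that the complex from which the climb is counted would be only weakly bound. From these thoughts the forecaster concluded on its value for the barrier. For the geometry, the forecaster argued that a sulfur atom of the third row should keep a long partial bond to carbon at the saddle point. It expected the bond from carbon to bromine to be stretched clearly beyond its resting length. The forecaster judged that a strong nucleophile paired with a good leaving group should give a symmetric saddle point, and it therefore expected a central transition state.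

Now the calculation, starting with names: partner A is `C[S-:2]`, which bears S2, and partner B is `N#C[CH2:7][Br:5]`, which bears Br5 and C7. As drawn, S2-C7 forms and C7-Br5 breaks, and no other bond of either molecule is touched. The orbital energies tell which way the electrons go, because the gap from the HOMO of partner A to the LUMO of partner B at B3LYP-D3(BJ)/ma-def2-SVP (with p functions on hydrogen), 3.1 eV, is smaller than the gap from the HOMO of partner B to the LUMO of partner A at B3LYP-D3(BJ)/ma-def2-SVP (with p functions on hydrogen), 8.9 eV.

The geometry comes next. In the optimised saddle point the calculation finds S2-C7 at 2.76 Å at the transition state, to be set beside S2-C7 at 1.83 Å at the product end of the path. The blind forecast of 2.48 Å for S2-C7 at the transition state was 0.28 Å too short. The bond to the leaving group starts as C7-Br5 at 2.02 Å at the reactant end of the path, and the saddle point has C7-Br5 at 2.27 Å at the transition state. On this second length, the forecast of 2.42 Å for C7-Br5 was 0.15 Å too long, which counts as a hit. The three reacting atoms enclose an angle S2-C7-Br5 of 174° at the transition state, and the structure carries a single imaginary frequency of 321i cm-1.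

The height of the climb needs a convention: energies are given in electronic energy at ωB97M-V/def2-TZVP//B3LYP-D3(BJ)/ma-def2-SVP (with p functions on hydrogen) in a conductor-like polarizable continuum model of acetonitrile, unless something else is named, and a barrier is counted from the complex of the two partners; the geometries were optimised in that medium too. Computed in that way, the step has a barrier in electronic energy above the complex of the two partners at ωB97M-V/def2-TZVP//B3LYP-D3(BJ)/ma-def2-SVP (with p functions on hydrogen) in a conductor-like polarizable continuum model of acetonitrile that comes to 6.8 kcal/mol. The blind forecast of 12.0 kcal/mol for the barrier in electronic energy above the complex of the two partners at ωB97M-V/def2-TZVP//B3LYP-D3(BJ)/ma-def2-SVP (with p functions on hydrogen) in a conductor-like polarizable continuum model of acetonitrile was 5.2 kcal/mol too high. Across the whole step the energy change is a -45.3 kcal/mol reaction energy in electronic energy between the minima at the two ends of the path at ωB97M-V/def2-TZVP//B3LYP-D3(BJ)/ma-def2-SVP (with p functions on hydrogen) in a conductor-like polarizable continuum model of acetonitrile.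

What remains is the place of the saddle point on the way from reactants to products, and for that the electronic measures are needed: bond orders are Wiberg bond orders in the IAO basis and charges are IAO charges, at B3LYP-D3(BJ)/ma-def2-SVP (with p functions on hydrogen). The saddle point shows S2-C7 with a bond order of 0.26 at the transition state and C7-Br5 with a bond order of 0.61. Sulfur goes from a charge of -0.78 e on S2 at the reactant end of the path to a charge of -0.57 e on S2 at the transition state. Bromine goes from a charge of -0.12 e on Br5 at the reactant end of the path to a charge of -0.39 e on Br5 at the transition state. Along the path the bonds change in one stage. On average the two forming and breaking bonds stand at 27% of their change in bond order at the transition state. As to position, the blind forecast that the transition state would be central does not hold: this is an early transition state.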